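`C[C:4](=[CH2:6])/[CH:8]=[C:5](/c1ccccc1)[CH3:3]`

Question: what does the calculation show for the step in which H3 moves from C3 to C6, where does its transition state lie, and how high is its barrier?

The answer begins with the drawn structures. The reaction as drawn is `C[C:4](=[CH2:6])/[CH:8]=[C:5](/c1ccccc1)[CH3:3]>>C[C:4]([CH3:6])=[CH:8][C:5](c1ccccc1)=[CH2:3]`.

In the reactant, C5 carries the phenyl ring, the methyl carbon C3 that holds H3, and a double bond to C8. C8 carries one hydrogen and links C5 to C4. C4 carries a methyl group of its own and is joined by a double bond to C6, a methylene end. Read along the chain, the carbons run C3, C5, C8, C4, C6, which makes five carbons, with H3 on the one terminal carbon and the open methylene end as the other terminal carbon.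

In the product, C6 has become a second methyl group on C4, and C3 has become a methylene end on C5, beside the phenyl ring. The phenyl ring stays on C5 in both structures, and C8 keeps its one hydrogen.

As drawn, H3-C6 forms and H3-C3 breaks. The drawing also moves the double bonds along the chain: C3-C5 rises to a double bond and C8-C4 rises to a double bond, while C5-C8 drops to a single bond and C4-C6 drops to a single bond.

As drawn, from left to right, this step is a [1,5]-sigmatropic hydrogen shift.

Two conventions are needed for what comes now. Unless something else is named, barriers are counted from the minimum at the reactant end of the path and given in electronic energy, in the gas phase, at B3LYP-D3(BJ)/def2-SVP. In addition, the bond orders are of Wiberg's kind, in the IAO basis.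

Where does the transition state lie? The transition state lies at 51% of the stretch of the path in which the bonds change.

What do the two bonds to H3 look like at that place, and what is the energy there? Once 51% of the stretch of the path in which the bonds change lies behind, the electronic energy at B3LYP-D3(BJ)/def2-SVP in the gas phase has come to 32.2 kcal/mol above the minimum at the reactant end of the path; H3-C6 measures 1.44 Å (bond order 0.46), H3-C3 measures 1.42 Å (0.47).

How high is the barrier of the step? The climb comes out as a 32.2 kcal/mol barrier at B3LYP-D3(BJ)/def2-SVP in the gas phase, in electronic energy, above the minimum at the reactant end of the path. Beside it stands a 36.8 kcal/mol barrier at ωB97M-V/def2-TZVP//B3LYP-D3(BJ)/def2-SVP in the gas phase, in electronic energy, above the minimum at the reactant end of the path.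

On the scale of bond order, where does this transition state stand between early and late? At the transition state the two forming and breaking bonds stand, on average, at 49% of their change in bond order; under 40% counts as early and over 60% as late, so it is central; the per cent of the stretch measures something else, the place on the way.

Along the path the bonds change in one stage.

The bonds to watch once more are H3-C6 and H3-C3, now on the far side of the transition state. Once 95% of the stretch of the path in which the bonds change lies behind, the electronic energy at B3LYP-D3(BJ)/def2-SVP in the gas phase has come to 13.8 kcal/mol above the minimum at the reactant end of the path; H3-C6 measures 1.11 Å (bond order 0.89), H3-C3 measures 2.02 Å (0.05).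

The point at 95% of that stretch is not the path's end: its energy stands 14.6 kcal/mol above the minimum at the product end of the path. The calculation gives a reaction energy of -0.8 kcal/mol at B3LYP-D3(BJ)/def2-SVP in the gas phase, in electronic energy, between the minima at the two ends of the path.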